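Here is the step I am looking at, `[CH:1]#[N+:8][NH-:3].CO/[CH:2]=[CH:6]/[N+](=O)[O-]>>CO[C@H:2]1[CH:1]=[N:8][NH:3][C@@H:6]1[N+](=O)[O-]`: which bonds have to be made and broken, and what does its barrier come to in two kinds of calculation?

The step drawn here, read from left to right, is a 1,3-dipolar cycloaddition of a nitrile imine to an alkene. Two bonds have to be made, C1-C2 and N3-C6, and each joins one molecule to the other. No bond has to break outright. C1-N8 is drawn as a triple bond on the left and as a double bond on the right, and C2-C6 drops to a single bond.

Now look at what sits at these atoms. The nitrile imine `[CH:1]#[N+:8][NH-:3]` is a chain of three heavy atoms. C1 is its carbon end and bears one hydrogen. N8 is the middle atom and carries a formal positive charge. N3 is the other end, joined to N8 by a single bond, and it bears one hydrogen and a formal negative charge.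

The alkene `CO/[CH:2]=[CH:6]/[N+](=O)[O-]` has two carbons with one hydrogen each. C2 bears a methoxy group, joined through its oxygen, and C6 bears a nitro group, joined through its nitrogen. As drawn, these two groups stand trans across the double bond.

The pairing is also fixed by the drawing: the carbon end C1 joins the methoxy-bearing C2, and N3 joins the nitro-bearing C6. At the saddle point, the reacting atoms C1, C2, C6, N3 and N8 form a ring of five atoms.

The product `CO[C@H:2]1[CH:1]=[N:8][NH:3][C@@H:6]1[N+](=O)[O-]` holds a new five-membered ring, closed by C1-C2 and N3-C6. C2 and C6 are now stereocentres that keep their groups, N3 keeps its hydrogen, and the formal charges on N8 and N3 are gone.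

Electronic energies in the gas phase, barriers from the separated molecules; both levels on geometries from B3LYP-D3(BJ)/def2-SVP. At B3LYP-D3(BJ)/def2-SVP this step's barrier is 4.9 kcal/mol, at ωB97M-V/def2-TZVP 8.5 kcal/mol: a move by +3.6 kcal/mol. For that change the class's median is +3.7 kcal/mol over 173 steps computed alike; eight of ten lie between +3.0 kcal/mol and +5.3 kcal/mol; this step lies inside that span. Add the class's median to a barrier at B3LYP-D3(BJ)/def2-SVP: in eight of ten or more of these steps the sum lay within 1.6 kcal/mol of the barrier at ωB97M-V/def2-TZVP; on a next step of the class allow for as much. For this step the sum is 8.6 kcal/mol and the barrier at ωB97M-V/def2-TZVP 8.5 kcal/mol: 0.1 kcal/mol apart, within the allowance; without the median added the miss is 3.6 kcal/mol; this step is itself among the 173 steps counted.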